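How high is the barrier to stitching these two molecules into one five-membered ring? Here is the step as drawn: `COC(=O)[C:3](C#N)=[N+:4]=[N-:7].C/[N:8]=[CH:5]/CCC#N>>COC(=O)[C@@:3]1(C#N)[N:4]=[N:7][N:8](C)[C@@H:5]1CCC#N`. The step drawn here, read from left to right, is a 1,3-dipolar cycloaddition of a diazo compound to an imine. To keep the cast straight, partner A is `COC(=O)[C:3](C#N)=[N+:4]=[N-:7]`, which bears C3, N4 and N7, and partner B is `C/[N:8]=[CH:5]/CCC#N`, which bears C5 and N8.

Look at the drawing. C3 is the carbon end of the diazo unit, and it carries the ester group and a cyano group. C5 is the imine carbon, with a chain that ends in a second cyano group, and N8 carries a methyl group. What has to happen? C3-C5 forms and N7-N8 forms, and the ring closes through C3, N4, N7, N8 and C5. C3-N4 drops to a single bond, and so does C5-N8.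

Which partner gives electrons to the other? Compare the two frontier pairings: the gap from the HOMO of partner B to the LUMO of partner A at B3LYP-D3(BJ)/def2-SVP, 4.1 eV, is smaller than the gap from the HOMO of partner A to the LUMO of partner B at B3LYP-D3(BJ)/def2-SVP, 7.0 eV. For what comes next, charges are IAO charges and bond orders are Wiberg bond orders in the IAO basis, at B3LYP-D3(BJ)/def2-SVP. In the calculation, partner B has given up 0.03 e of charge at the transition state, and partner A has taken up 0.03 e of charge at the transition state.

Now the saddle point itself. How long are the forming bonds? The optimised structure has C3-C5 at 2.11 Å and N7-N8 at 1.96 Å at the transition state. At the other end of the path, the ring has C3-C5 at 1.55 Å at the product end of the path and N7-N8 at 1.34 Å. What do the bond orders say? For the new bonds, the bond order of C3-C5 at the transition state, 0.43, and that of N7-N8, 0.46, are about the same. How far have they come? On average the two forming bonds stand at 41% of their change in bond order at the transition state, with a synchronicity of 0.92 at the transition state. And the bonds already present in the partners? The saddle point has a C3-N4 bond order of 1.06 at the transition state, a C5-N8 bond order of 1.44 and an N4-N7 bond order of 2.30. Where does that place it between the two ends? The transition state is central, and the path runs in one stage.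

Now for the height. Energies here refer to one setting: the setting, unless another is named: electronic energy, ωB97M-V/def2-TZVP//B3LYP-D3(BJ)/def2-SVP, the gas phase, with a barrier measured from the complex of the two partners. So how high is the climb? The calculation gives a 33.1 kcal/mol barrier at ωB97M-V/def2-TZVP//B3LYP-D3(BJ)/def2-SVP in the gas phase, in electronic energy, above the complex of the two partners. And where does the step end? The computed end point comes with a reaction energy of -9.2 kcal/mol at ωB97M-V/def2-TZVP//B3LYP-D3(BJ)/def2-SVP in the gas phase, in electronic energy, between the minima at the two ends of the path.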